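`C[Se@@:1](=[O:7])[CH2:6][CH2:2]C(F)(F)F`

A methyl group and the oxygen atom O7 sit on the selenium atom Se1 of the reactant, and the remaining neighbour of Se1 is the methylene carbon C6. The carbon beyond it, C2, carries the trifluoromethyl group and two hydrogens, one of them H2. The step as drawn is `C[Se@@:1](=[O:7])[CH2:6][CH2:2]C(F)(F)F>>C[Se:1][OH:7].FC(F)(F)[CH:2]=[CH2:6]`. As drawn, from left to right, this step is a selenoxide syn elimination.

What is the reactant? The molecule `C[Se@@:1](=[O:7])[CH2:6][CH2:2]C(F)(F)F` is a selenoxide: Se1 is drawn with a double bond to O7 and with a defined configuration, and a chain of two carbons, C6 and then C2, joins Se1 to the trifluoromethyl group. No atom in it is drawn with a formal charge.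

Which bonds change? The H2-C2 bond breaks and the H2-O7 bond forms, which carries H2 from carbon to oxygen. The C6-Se1 bond breaks as well. C2-C6 rises to a double bond, and Se1-O7 drops to a single bond.

Which atoms stay as they are? The methyl group on Se1, the three fluorines on their carbon and the second hydrogen on C2 are drawn alike on both sides.

What shape do the reacting atoms take at the saddle point? There Se1, O7, H2, C2 and C6 form a ring of five atoms.

What comes out? Two neutral molecules do: `C[Se:1][OH:7]`, in which O7 now bears the former H2, and `[CH2:6]=[CH:2]C(F)(F)F`, in which the new double bond joins C2, bearing the trifluoromethyl group, to C6, now a methylene end.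

On geometries from B3LYP-D3(BJ)/def2-SVP throughout: electronic energies in the gas phase, with barriers from the reactant at its lowest located minimum. This step's barrier reads 20.7 kcal/mol at M06-2X/def2-TZVP and 21.9 kcal/mol at ωB97M-V/def2-TZVP, a move by +1.2 kcal/mol. In its class, 35 steps computed alike, the same change comes to +0.9 kcal/mol in the median and to between +0.4 kcal/mol and +1.1 kcal/mol in eight of ten: this step lies over the upper end of that span. Add the class's median to a barrier at M06-2X/def2-TZVP: in eight of ten or more of these steps the sum lay within 0.5 kcal/mol of the barrier at ωB97M-V/def2-TZVP; on a next step of the class allow for as much. For this step the sum is 21.6 kcal/mol and the barrier at ωB97M-V/def2-TZVP 21.9 kcal/mol: 0.3 kcal/mol apart, within the allowance; that allowance is the span's longer side: a step can lie beyond the nearer end of the span and within the allowance; taken as it is, the barrier at M06-2X/def2-TZVP misses that at ωB97M-V/def2-TZVP by 1.2 kcal/mol; this step is itself among the 35 steps counted.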